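How high is the barrier for this step? We put the step on the board and read it through: `CCCC[C@@](Cn1cncn1)([OH:6])[C:1](c1ccccc1Cl)=[O:9].[IrH+:5]<-1<-2<-3<-45(<-[NH2:4]CC[N:7]5S(=O)(=[O:2])c5ccc(cc5)C)<-[cH]5[cH-]1[cH]4[cH]2[cH]35>>CCCC[C@@](Cn1cncn1)([OH:6])[C@H:1](c1ccccc1Cl)[OH:9].[Ir+:5]1<-2<-3<-4<-5(<-[cH]6[cH]2[cH]3[cH-]4[cH]65)[NH:4]CC[N:7]1S(=[O:2])(c1ccc(cc1)C)=O`. Behind both geometries and energies stands a neural network potential, OrbMol v2.

On the left of the board stands a ketone, with C1 bonded to O9. C1 carries a chlorophenyl ring, with the chlorine on the ring carbon beside the point of attachment. The other neighbour of C1 is a quaternary carbon, which bears a butyl chain, a methylene linked to a triazole through a ring nitrogen, and a hydroxyl group whose hydrogen we label H6. What happens here is the reduction of a carbonyl group by an iridium hydride and the amine bound beside it. Our attention now goes to the partner of the ketone. At the start Ir5 bears cyclopentadienyl and a tosylated ethylenediamine, and the charges drawn on the metal and on its ring cancel, and the complex is neutral. The metal carries H5 directly, N4 carries H4, and the sulfur on N7 carries O2 along with a tolyl ring.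

As the drawing has it, C1-H5 and O9-H4 form, and Ir5-H5 and N4-H4 break. On the other side of the board we read a diol, with a stereocentre at C1, beside an amido complex of iridium. The two molecules form a single complex at the start and at the end. This is a single step of the cycle, from a complex taken as formed.

The drawing leaves us some questions. How do the ring on C1 and the ring on the metal sit with respect to each other? Where is the hydride while the proton travels? Does H6 reach O2 along the way? Does the step end uphill or downhill?

In the arrangement computed, the aromatic ring on C1 faces the ring ligand of Ir5. We begin at the metal and follow the hydrogens. Ir5-H5 is 1.57 Å in the starting form and 1.84 Å at the top of the barrier, and in the starting form N4-H4 is 1.02 Å, at the top of the barrier 1.25 Å. The hydride still bridges metal and carbon at the transition state, nearer to carbon, while the proton is on the move. The angle Ir5-H5-C1 is 144° at the top of the barrier. C1-H5 is 1.22 Å at the top of the barrier and 1.10 Å in the final form, and in the final form O9-H4 is 0.96 Å. The saddle-point length of O9-H4 is left out, as the method fixes it less well.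

Next we look at the carbonyl group and at the pair of nitrogens on iridium. In the starting form O9-C1 is 1.21 Å, at the top of the barrier 1.32 Å, in the final form 1.43 Å. Ir5-N4 is 2.14 Å in the starting form, 2.08 Å at the top of the barrier and 1.91 Å in the final form, and in the starting form Ir5-N7 is 2.11 Å, at the top of the barrier 2.07 Å, in the final form 2.07 Å. We then go to the hydroxyl group on the quaternary carbon and the sulfonyl group on N7. The contact H6···O2 is 2.0 Å at the top of the barrier, against 2.4 Å in the starting form and 2.5 Å in the final form.

OrbMol v2 approximates ωB97M-V/def2-TZVPD; a small network trained at that level on similar steps corrected its electronic energies. With the geometry on the board, we come to the question we opened with. The measure is gas-phase electronic energy, from the starting minimum. This step carries a barrier of 20.8 kcal/mol. The start is one located arrangement of the partners, in one conformer, which need not be the lowest. Counted from the start, the final form is 1.3 kcal/mol higher. Zero-point energy is left out of the electronic energies.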